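Start with the groups around the four-membered ring of `CO[C:7]1=[CH:4][C:6](=O)[C@H:2]1c1ccoc1`. C7 carries a methoxy group and is double-bonded to C4, which carries one hydrogen. C2 carries one hydrogen and a furan ring, attached through a furan carbon one atom removed from the furan oxygen. C6 is the carbonyl carbon of the ring and is bonded to both C2 and C4. The reaction as drawn is `CO[C:7]1=[CH:4][C:6](=O)[C@H:2]1c1ccoc1>>CO/[C:7]([CH:4]=[C:6]=O)=[CH:2]\c1ccoc1`. The step drawn here, read from left to right, is an electrocyclic ring opening of a cyclobutenone to a vinylketene. The one bond that breaks is C6-C2, the ring bond between the carbonyl carbon and the carbon bearing the furan, and this opens the ring into a chain running C2, C7, C4, C6. In the same step, C7-C2 rises to a double bond, C4-C7 drops to a single bond, and C6-C4 rises to a double bond. What is new in `CO/[C:7]([CH:4]=[C:6]=O)=[CH:2]\c1ccoc1` is the ketene end, where C6 is doubly bonded to both C4 and its oxygen, and the alkene carbon C2, which now bears its hydrogen and the furan ring on a double bond to C7. Counted from the minimum at the reactant end of the path: electronic energies, gas phase, geometries from B3LYP-D3(BJ)/def2-SVP throughout. -1.4 kcal/mol: by so much this step's barrier moves from B3LYP-D3(BJ)/def2-SVP, 19.6 kcal/mol, to B3LYP-D3(BJ)/def2-TZVP, 18.2 kcal/mol. The median move among 127 steps of its class computed alike is -1.4 kcal/mol; eight of ten moves range from -1.9 kcal/mol to -1.1 kcal/mol: this step lies inside that span. What carries over to a next step computed alike is the barrier at B3LYP-D3(BJ)/def2-SVP plus the class's median, with an allowance of 0.5 kcal/mol, as an estimate of the barrier at B3LYP-D3(BJ)/def2-TZVP: among the steps counted the allowance covered eight of ten or more. Left as they are, this step's two barriers are 1.4 kcal/mol apart; after the median is added the sum, 18.2 kcal/mol, stands 0.0 kcal/mol away, within the allowance. This step is itself among the 127 steps counted.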